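`Fc1cccc([C:5]#[N+:7][O-:1])c1.O=C[C:6](Cl)=[CH2:9]`

Two bonds have to be made: C5-C9 forms between the nitrile oxide carbon and the methylene end of the alkene, and O1-C6 forms between the oxide oxygen and the alkene carbon that carries the chlorine and the aldehyde group. No bond is broken outright. As drawn, C5-N7 drops to a double bond and C9-C6 drops to a single bond. The reactants are `Fc1cccc([C:5]#[N+:7][O-:1])c1`, in which C5, N7 and O1 stand in a row on a fluorophenyl ring, and `O=C[C:6](Cl)=[CH2:9]`. The product `O=C[C@:6]1(Cl)[O:1][N:7]=[C:5](c2cccc(F)c2)[CH2:9]1` holds a new ring of five atoms, with C6 as a carbon bearing four different neighbours.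

At the saddle point the reacting atoms O1, N7, C5, C9 and C6 form a ring of five atoms, and the aldehyde carbonyl group is s-cis to the reacting C9-C6 double bond. All structures, the saddle point and the minima on both sides, were optimised at one level, and every other level enters as a single point on those structures. The convention comes before any energy: the level is B3LYP-D3(BJ)/def2-SVP in the gas phase and the energies are given in electronic energy, unless something else is named; a barrier is counted from the separated molecules.

How high is the barrier at the level of the geometries? The optimisation leads to a 4.7 kcal/mol barrier in electronic energy above the separated molecules at B3LYP-D3(BJ)/def2-SVP in the gas phase. The product side lies at a reaction energy of -44.0 kcal/mol in electronic energy between the separate, relaxed molecules of the two sides at B3LYP-D3(BJ)/def2-SVP in the gas phase.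

What remains when the dispersion term is taken away? The single points then yield a 12.0 kcal/mol barrier in electronic energy above the separated molecules at B3LYP/def2-SVP//B3LYP-D3(BJ)/def2-SVP in the gas phase. Stated as a shift, at B3LYP-D3(BJ)/def2-SVP, in electronic energy, the D3(BJ) dispersion term lowers the barrier, counted from the separated molecules, by 7.3 kcal/mol. For the whole step this level has a reaction energy of -37.2 kcal/mol in electronic energy between the separate, relaxed molecules of the two sides at B3LYP/def2-SVP//B3LYP-D3(BJ)/def2-SVP in the gas phase.

What does another hybrid with the same dispersion term and the same basis set give? The answer is a 4.9 kcal/mol barrier in electronic energy above the separated molecules at PBE0-D3(BJ)/def2-SVP//B3LYP-D3(BJ)/def2-SVP in the gas phase. Against the level of the geometries, in electronic energy in the gas phase, the change from B3LYP-D3(BJ)/def2-SVP to PBE0-D3(BJ)/def2-SVP//B3LYP-D3(BJ)/def2-SVP moves the barrier, counted from the separated molecules, by 0.2 kcal/mol, which counts as about the same. The step itself comes with a reaction energy of -50.2 kcal/mol in electronic energy between the separate, relaxed molecules of the two sides at PBE0-D3(BJ)/def2-SVP//B3LYP-D3(BJ)/def2-SVP in the gas phase.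

Next in the same basis set is a range-separated level, with a 9.3 kcal/mol barrier in electronic energy above the separated molecules at ωB97X-D/def2-SVP//B3LYP-D3(BJ)/def2-SVP in the gas phase. Here, in electronic energy in the gas phase, the change from B3LYP-D3(BJ)/def2-SVP to ωB97X-D/def2-SVP//B3LYP-D3(BJ)/def2-SVP raises the barrier, counted from the separated molecules, by 4.6 kcal/mol. Its value for the step is a reaction energy of -49.8 kcal/mol in electronic energy between the separate, relaxed molecules of the two sides at ωB97X-D/def2-SVP//B3LYP-D3(BJ)/def2-SVP in the gas phase.

The remaining level changes the basis set as well, and its single points produce a 12.8 kcal/mol barrier in electronic energy above the separated molecules at M06-2X/def2-TZVP//B3LYP-D3(BJ)/def2-SVP in the gas phase. The step is assigned a reaction energy of -46.7 kcal/mol in electronic energy between the separate, relaxed molecules of the two sides at M06-2X/def2-TZVP//B3LYP-D3(BJ)/def2-SVP in the gas phase. As for the barrier, in electronic energy in the gas phase, the change from B3LYP-D3(BJ)/def2-SVP to M06-2X/def2-TZVP//B3LYP-D3(BJ)/def2-SVP raises the barrier, counted from the separated molecules, by 8.1 kcal/mol.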